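Let us start with what is drawn. Our reactant is `C[C:9](C)([CH:3]=O)[CH:5](O)O`. C9 is a quaternary carbon: it carries two methyl groups, the aldehyde carbon C3 and the carbon C5. C5 carries two hydroxyl groups and the hydrogen H5. C3 has its carbonyl oxygen and a hydrogen of its own. The products are `C[C:9](C)=[C:5](O)O` and `O=[CH2:3]`. Reading one side against the other, we see what must happen. C5-H5 breaks. C3-H5 forms. C9-C3 breaks, which sets the small fragment free. C9-C5 rises to a double bond. The reacting atoms H5, C5, C9 and C3 close a ring of four atoms at the transition state.

What would somebody say who has only these drawings? The forecaster reasoned that a ring this small would make the hydrogen travel along a bent route. It thought that C9-C3 would have to stretch with little new bonding to pay for it until the end. The forecaster argued that the two hydroxyl groups on C5 should make H5 ready to leave as a hydride, and that the carbonyl oxygen on C3 should take up the charge that arrives with it. The forecaster expected this help to be limited and guessed a costly barrier on those grounds. It expected C5-H5 to let go ahead of the making of C3-H5, with the carbon-carbon cleavage coming afterwards. The forecaster pictured a path that would run in two stages over a single transition state. The forecaster judged that the products should lie above the reactant, so it expected a late transition state.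

Now we walk the path from the reactant end. Two conventions go on the board. For the energies, unless something else is named, an energy here is an electronic energy at B3LYP-D3(BJ)/def2-SVP in the gas phase, and a barrier is counted from the minimum at the reactant end of the path. For the bonds, bond orders are Wiberg bond orders in the IAO basis.

Our opening stop is on the climb, and the thing to watch is H5 between its two carbons: at 27% of the stretch of the path in which the bonds change the electronic energy at B3LYP-D3(BJ)/def2-SVP in the gas phase is 52.4 kcal/mol above the minimum at the reactant end of the path, with C3-H5 at 1.47 Å (bond order 0.34), C5-H5 at 1.47 Å (0.49), C9-C3 at 1.62 Å (0.84). Where does the top come? The transition state comes at 38% of the stretch of the path in which the bonds change. On its position, the blind forecast that the transition state would be late does not hold: judged by how far the bond changes have come, the transition state is central.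

How high is that top? The calculation gives a 59.3 kcal/mol barrier in electronic energy above the minimum at the reactant end of the path at B3LYP-D3(BJ)/def2-SVP in the gas phase. On the same geometries the second method yields a 64.1 kcal/mol barrier in electronic energy above the minimum at the reactant end of the path at ωB97M-V/def2-TZVP//B3LYP-D3(BJ)/def2-SVP in the gas phase. Against the height of the path itself, the blind forecast of 55.0 kcal/mol for the barrier in electronic energy above the minimum at the reactant end of the path at B3LYP-D3(BJ)/def2-SVP in the gas phase lies 4.3 kcal/mol under the calculated value.

Next we ask about the sequence of the two bonds to H5. C5-H5 reaches half of its change at 28% of the stretch of the path in which the bonds change, and C3-H5 reaches half of its change at 31% of that stretch. The blind forecast that C5-H5 would change before C3-H5 along the path does not hold: along the path C5-H5 and C3-H5 change together. And the carbon-carbon bond? C9-C3 reaches half of its change at 62% of the stretch of the path in which the bonds change; along the path C5-H5 changes before C9-C3.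

Beyond the top the bond to keep an eye on is the link from C9 to the departing fragment. Close to the product end, at 96% of the stretch of the path in which the bonds change the electronic energy at B3LYP-D3(BJ)/def2-SVP in the gas phase is 30.9 kcal/mol above the minimum at the reactant end of the path, with C3-H5 at 1.12 Å (bond order 0.90), C5-H5 at 2.38 Å (0.00), C9-C3 at 2.22 Å (0.19).

What remains is the overall form of the path: the blind forecast that the path would run in two stages does not hold: the path runs in one stage.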